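What has to happen for `O=C1CC[N+:6](=[CH2:9])[N-:4]1.C1CC1[CH:5]=[CH2:2]>>O=C1CC[N:6]2[CH2:9][CH2:2][C@H:5](C3CC3)[N:4]12` to go, and how high is the barrier at each level of theory?

Start with the bonds. C9-C2 and N4-C5 are the two bonds that form. In `[CH2:9]=[N+:6]1CCC(=O)[N-:4]1`, C9 is the methylene carbon on N6, and N4 is the ring nitrogen that carries the negative charge, next to the carbonyl carbon. In `[CH2:2]=[CH:5]C1CC1`, C2 is the terminal methylene carbon and C5 is the carbon that bears the cyclopropyl group. C9-N6 drops to a single bond, and C2-C5 drops to a single bond. The product as drawn has a new five-membered ring made of N6, C9, C2, C5 and N4, and this ring shares both nitrogens with the old one.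

As drawn, from left to right, this step is a 1,3-dipolar cycloaddition of an azomethine imine to an alkene.

The saddle point between these structures is exo, and it was optimised along with the minima on both sides at B3LYP-D3(BJ)/def2-SVP. Every other level here is a single point on those structures.

Two questions are open. How high does the saddle point stand above the separated molecules, and how much energy lies between the two sides? And how far do those numbers differ from level to level?

Unless something else is named, barriers are counted from the separated molecules and given in electronic energy, in the gas phase, at B3LYP-D3(BJ)/def2-SVP. The calculation gives the step a 2.2 kcal/mol barrier in electronic energy above the separated molecules at B3LYP-D3(BJ)/def2-SVP in the gas phase. The step as a whole comes with a reaction energy of -44.1 kcal/mol in electronic energy between the separate, relaxed molecules of the two sides at B3LYP-D3(BJ)/def2-SVP in the gas phase.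

Now the single points, one level after another. The step is assigned a 4.4 kcal/mol barrier in electronic energy above the separated molecules at ωB97X-D/def2-SVP//B3LYP-D3(BJ)/def2-SVP in the gas phase. Beside that barrier stands a reaction energy of -53.4 kcal/mol in electronic energy between the separate, relaxed molecules of the two sides at ωB97X-D/def2-SVP//B3LYP-D3(BJ)/def2-SVP in the gas phase. With B3LYP-D3(BJ)/def2-SVP as the reference, ωB97X-D/def2-SVP//B3LYP-D3(BJ)/def2-SVP gives a barrier, counted from the separated molecules, that is 2.2 kcal/mol higher, in electronic energy in the gas phase.

The next single point assigns the step an 8.1 kcal/mol barrier in electronic energy above the separated molecules at ωB97M-V/def2-TZVP//B3LYP-D3(BJ)/def2-SVP in the gas phase. With it comes a reaction energy of -46.3 kcal/mol in electronic energy between the separate, relaxed molecules of the two sides at ωB97M-V/def2-TZVP//B3LYP-D3(BJ)/def2-SVP in the gas phase. With B3LYP-D3(BJ)/def2-SVP as the reference, ωB97M-V/def2-TZVP//B3LYP-D3(BJ)/def2-SVP gives a barrier, counted from the separated molecules, that is 5.9 kcal/mol higher, in electronic energy in the gas phase.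

The remaining single point yields a 4.4 kcal/mol barrier in electronic energy above the separated molecules at M06-2X/6-31G(d)//B3LYP-D3(BJ)/def2-SVP in the gas phase. Alongside it stands a reaction energy of -50.0 kcal/mol in electronic energy between the separate, relaxed molecules of the two sides at M06-2X/6-31G(d)//B3LYP-D3(BJ)/def2-SVP in the gas phase. With B3LYP-D3(BJ)/def2-SVP as the reference, M06-2X/6-31G(d)//B3LYP-D3(BJ)/def2-SVP gives a barrier, counted from the separated molecules, that is 2.2 kcal/mol higher, in electronic energy in the gas phase.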